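Two molecules, and I start with what is drawn. In `FC(F)(F)[C:4]#[N+:7][O-:3]` the carbon C4 carries the trifluoromethyl group. C4 is bonded to N7, and N7 to O3. O3 has the negative charge and N7 the positive one. The other molecule, `O=C1C=CC(=O)[CH:6]=[C:1]1Br`, is a six-membered ring with two carbonyl groups and two carbon-carbon double bonds. I look at C1 and C6. C1 carries the bromine and stands next to a carbonyl. C6 carries a hydrogen and stands next to the other carbonyl. The same ring, labelled for its second double bond, is `O=C1C=C(Br)C(=O)[CH:5]=[CH:9]1`. Here C5 and C9 each carry a hydrogen. The carbonyl beside C5 is bonded to the bromine-bearing carbon. The carbonyl beside C9 is bonded to a hydrogen-bearing carbon.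

What can happen? Either double bond can take up C4 and O3, in either orientation. That makes four paths, each with two new bonds. On path 1, C4-C9 and O3-C5 form. On path 2, C4-C5 and O3-C9 form. On path 3, C4-C1 and O3-C6 form. On path 4, C4-C6 and O3-C1 form. On path 1 and path 2, C5-C9 drops to a single bond. On path 3 and path 4, C1-C6 drops to a single bond. On every path, C4-N7 drops from a triple to a double bond.

The forecaster reasoned that the choice of double bond would weigh heaviest. It thought that the bromine on C1 would stand in the way of the approach. The forecaster reasoned that a new bond at C1 would make that carbon quaternary. The forecaster expected that path 1 and path 2 would lie below path 3 and path 4. The forecaster judged that path 3 would be the worst match, with C4 and its trifluoromethyl group going onto C1. It expected that path 4 would lie well below path 3, with the slender O3 on C1. Between path 1 and path 2, only the remote bromine would differ. The forecaster reasoned that C5 would be the more electrophilic carbon. It thought that O3 would go to C5 and C4 to C9. The forecaster expected that path 1 would lie slightly below path 2.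

Energies are given in electronic energy at ωB97M-V/def2-TZVP//B3LYP-D3(BJ)/def2-SVP in the gas phase, unless something else is named, and a barrier is counted from the separated molecules. On the four barriers, the blind forecast that the barriers would rise in the order path 1, path 2, path 4 and path 3 holds as far as the calculation tells them apart: in rising order of the barrier in electronic energy above the separated molecules at ωB97M-V/def2-TZVP//B3LYP-D3(BJ)/def2-SVP in the gas phase: path 1, 10.4 kcal/mol, and path 2, 10.4 kcal/mol, and path 4, 11.0 kcal/mol, about the same; path 3, 13.8 kcal/mol.

Path 2 and path 1 lie too close to name a winner. For that pair, the barrier in electronic energy above the separated molecules at ωB97M-V/def2-TZVP//B3LYP-D3(BJ)/def2-SVP in the gas phase of path 2 and that of path 1 lie 0.0 kcal/mol apart, which counts as about the same. Over the whole series I get a range of 3.4 kcal/mol between the lowest and the highest value of the barrier in electronic energy above the separated molecules at ωB97M-V/def2-TZVP//B3LYP-D3(BJ)/def2-SVP in the gas phase in the series.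

Now I go to each saddle point. At the transition state the reacting atoms form a ring of five atoms on every path. By bond order is meant the Wiberg bond order in the IAO basis, at B3LYP-D3(BJ)/def2-SVP.

I start with path 1, which shows lengths of 2.15 Å for C4-C9 and 2.37 Å for O3-C5 at the transition state of path 1. C4-C9 has covered 32% of the way to its product bond order, and O3-C5 has covered 22% of the way to its product bond order.

Path 2 has lengths of 2.16 Å for C4-C5 and 2.36 Å for O3-C9 at the transition state of path 2. C4-C5 has covered 32% of the way to its product bond order, and O3-C9 has covered 23% of the way to its product bond order.

On to path 3, with lengths of 2.16 Å for C4-C1 and 2.26 Å for O3-C6 at the transition state of path 3. C4-C1 has covered 33% of the way to its product bond order, and O3-C6 has covered 26% of the way to its product bond order.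

Path 4 comes with lengths of 2.11 Å for C4-C6 and 2.48 Å for O3-C1 at the transition state of path 4. C4-C6 has covered 34% of the way to its product bond order, and O3-C1 has covered 17% of the way to its product bond order. C4-C6 is further along than O3-C1 at the transition state of path 4.

The transition state is early in all four paths.

I end with the products. In rising order of the reaction energy in electronic energy between the separate, relaxed molecules of the two sides at ωB97M-V/def2-TZVP//B3LYP-D3(BJ)/def2-SVP in the gas phase: path 4, -45.6 kcal/mol, and path 1, -45.0 kcal/mol, and path 2, -44.9 kcal/mol, about the same; path 3, -41.9 kcal/mol.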